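I start with the drawing, and I look at the cyanomethyl member first: `C[C:8]#[N+:9][S-:3].C[C:1](C)=[CH:2]CC#N>>C[C:8]1=[N:9][S:3][C:1](C)(C)[C@@H:2]1CC#N`. The other member keeps the same molecule `C[C:8]#[N+:9][S-:3]` and takes `CCO[CH:2]=[C:1](C)C` as its partner. I read off the groups. C1 carries two methyl groups in both members. C8 carries a methyl group in both. C2 carries one hydrogen and the group that varies. Two bonds form: C8-C2 and S3-C1. C2-C1 drops to a single bond, and C8-N9 drops from a triple to a double bond. The drawn product has a ring of five atoms.

The change therefore sits on C2, an atom that gains a bond. In the cyanomethyl member a methylene stands between C2 and the cyano group. In the ethoxy member the oxygen sits directly on C2. That is the whole difference, and I keep it in view.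

What would that change do? The forecaster reasoned that this sulfur-bearing molecule would react best with a double bond that has a low-lying empty orbital. The forecaster thought that the cyanomethyl group would lower that orbital through the methylene. The ethoxy oxygen should push electron density into the double bond and make it a poorer acceptor. That donation should also concentrate nucleophilic character on C1, the carbon meant for the sulfur. The forecaster expected the ethoxy member to have the clearly higher barrier.

I fix my terms for energies: unless something else is named, an energy here is an electronic energy at ωB97M-V/def2-TZVP on geometries from B3LYP-D3(BJ)/def2-SVP in the gas phase, and a barrier is counted from the separated molecules. Now the two barriers. The blind forecast that the cyanomethyl member would have the lower barrier holds: the barrier in electronic energy above the separated molecules at ωB97M-V/def2-TZVP//B3LYP-D3(BJ)/def2-SVP in the gas phase for the cyanomethyl member, 10.9 kcal/mol, is lower than that for the ethoxy member, 14.7 kcal/mol. In the calculation, the barrier in electronic energy above the separated molecules at ωB97M-V/def2-TZVP//B3LYP-D3(BJ)/def2-SVP in the gas phase of the ethoxy member lies 3.8 kcal/mol above that of the cyanomethyl member. Next, the size of that gap. The blind forecast of 3.0 kcal/mol for the gap by which the cyanomethyl member would lie below the other, both barriers taken in electronic energy above the separated molecules at ωB97M-V/def2-TZVP//B3LYP-D3(BJ)/def2-SVP in the gas phase, came out 0.8 kcal/mol too small, which counts as a hit.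

I turn to the transition states themselves. The bond orders are of Wiberg's kind, in the IAO basis and the charges are IAO charges, at B3LYP-D3(BJ)/def2-SVP. Where on the path do they sit? The transition state is early in both members.

Now I take the bonds one at a time. The varied group stands on C2, so I look at C8-C2. In the optimised structures, C8-C2 at the transition state of the ethoxy member, 2.17 Å, is shorter than that bond at the transition state of the cyanomethyl member, 2.23 Å. I move on to the other new bond, at the carbon with the two methyl groups. Here S3-C1 at the transition state of the ethoxy member, 2.79 Å, is longer than that bond at the transition state of the cyanomethyl member, 2.73 Å.

Next I want the charges on the two carbons of the double bond. At the carbon that holds the varied group, the charge on C2 at the transition state of the cyanomethyl member, -0.18 e, is more negative than that at the transition state of the ethoxy member, 0.00 e. At its neighbour, the charge on C1 at the transition state of the cyanomethyl member, 0.06 e, is more positive than that at the transition state of the ethoxy member, 0.03 e. Then I check the two atoms at the ends of the other molecule. The two members are about the same in the charge on C8 and the charge on S3, all at the transition state.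

Where does the step end? For the two products, the reaction energy in electronic energy between the separate, relaxed molecules of the two sides at ωB97M-V/def2-TZVP//B3LYP-D3(BJ)/def2-SVP in the gas phase for the ethoxy member, -47.2 kcal/mol, is higher than that for the cyanomethyl member, -48.9 kcal/mol. There is a second pair of barriers to compare. The barrier in electronic energy above the separated molecules at B3LYP-D3(BJ)/def2-SVP in the gas phase for the cyanomethyl member, 5.7 kcal/mol, is lower than that for the ethoxy member, 9.8 kcal/mol.

Does the C8-C2 distance at the transition state go along with the barrier here?

In this pair the lower barrier in electronic energy above the separated molecules at ωB97M-V/def2-TZVP//B3LYP-D3(BJ)/def2-SVP in the gas phase goes with the longer C8-C2 distance at the transition state.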